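This case begins with a drawing, `CCO[C:4](=[CH2:8])[CH2:2][S@+:6](C)[CH-:7]C(=O)OC>>CCO[C:4]([CH2:8][C@@H:7](C(=O)OC)[S:6]C)=[CH2:2]`, and with the thought it prompted in a forecaster who had nothing else to go on. The forecaster reasoned that the ylide carbon C7 would reach across toward the terminal alkene carbon C8 while C2-S6 loosened.

The step drawn here, read from left to right, is a [2,3]-sigmatropic rearrangement of an allylic sulfonium or ammonium ylide.

The drawing itself settles the following points. On the left, C7 carries a formal negative charge and an ester group, and S6 carries a formal positive charge and a methyl group. C2 is a methylene group joined to S6 and to C4. C4 bears the ethoxy group and is double-bonded to the methylene end C8. On the right, the formal charges are gone and S6 is a neutral thioether sulfur on C7. C8-C7 forms and C2-S6 breaks in the same step. C8-C4 drops to a single bond, and C4-C2 rises to a double bond.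

The forecaster reasoned that the ester on C7 would delocalize the carbanion and make the ylide less aggressive. That should raise the barrier somewhat relative to an unstabilized ylide. The forecaster judged that this rise should stay undramatic since a zwitterion would become a neutral closed-shell molecule. The forecaster thought the ethoxy group on C4 the more interesting feature. In the forecaster's view, positive character would develop in the allylic fragment while C2-S6 stretched, and the oxygen on C4 could donate into it, but this last premise is mistaken: such a charge sits on the ends, C2 and C8, and an oxygen on the middle carbon cannot share it by resonance. On the forecaster's premise, that donation should leave C2-S6 at the saddle point noticeably longer than a normal carbon-sulfur bond. The forecaster argued that the terminal carbon C8 of an enol ether would somewhat resist attack by the carbanion. The forming C8-C7 distance should therefore stay long, with the new bond only partly formed. The forecaster concluded that the barrier and both distances could each carry a figure. The forecaster pictured a transition state roughly midway between reactant and product in bonding terms.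

The calculation now takes up the same questions, starting with the height of the climb. Here the level is ωB97M-V/def2-TZVP//B3LYP-D3(BJ)/def2-SVP in the gas phase, energies are told in electronic energy and a barrier is measured from the reactant at its lowest located minimum, save where something else is named. The climb to the saddle point comes out as a 17.5 kcal/mol barrier above the reactant at its lowest located minimum, in electronic energy at ωB97M-V/def2-TZVP//B3LYP-D3(BJ)/def2-SVP in the gas phase. The blind forecast of 15.0 kcal/mol for the barrier in electronic energy above the reactant at its lowest located minimum at ωB97M-V/def2-TZVP//B3LYP-D3(BJ)/def2-SVP in the gas phase turned out 2.5 kcal/mol too low. For the step as a whole, the calculation has a reaction energy that comes to -36.7 kcal/mol between the reactant and the product, each at its lowest located minimum, in electronic energy at ωB97M-V/def2-TZVP//B3LYP-D3(BJ)/def2-SVP in the gas phase.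

Geometry is the next question, beginning with the bond that breaks. The optimised structures have C2-S6 measuring 1.90 Å at the reactant end of the path and C2-S6 measuring 2.45 Å at the transition state. The forecast of 2.48 Å for C2-S6 turned out 0.03 Å too long, which counts as a hit. The bond that forms appears at the saddle point with C8-C7 measuring 2.59 Å. The forecast of 2.32 Å for C8-C7 turned out 0.27 Å too short. The product closes that bond with C8-C7 measuring 1.54 Å at the product end of the path.

What does the bonding look like at the saddle point? The charges are IAO charges and the bond orders are of Wiberg's kind, in the IAO basis, at B3LYP-D3(BJ)/def2-SVP. For the two drawn changes, the calculation shows C8-C7 with a bond order of 0.21 at the transition state and C2-S6 with a bond order of 0.34. The allylic unit has C4-C2 with a bond order of 1.34 and C8-C4 with a bond order of 1.50. Expressed as progress, C8-C7 has made 20% of its change in bond order, and C2-S6 has made 57% of its change in bond order. On average the two forming and breaking bonds stand at 39% of their change in bond order.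

The charges can be read at the two atoms that carry the formal charges in the drawing. On sulfur the calculation has S6 with a charge of 0.73 e at the reactant end of the path and S6 with a charge of 0.47 e at the transition state. On the ylide carbon the pair is C7 with a charge of -0.62 e at the reactant end of the path and C7 with a charge of -0.45 e at the transition state.

The course of the path comes next. The path runs in one stage, with a synchronicity of 0.52 at the transition state. Turning to the sequence, along the path C2-S6 changes before C8-C7. That leaves the character of the saddle point. The blind forecast that the transition state would be central does not hold: this is an early transition state.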